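How do the four ways of joining this ylide to this alkene differ on the way to the ring?

Good question, and we can begin with the drawings alone. The ylide is `C/[N+:1]([CH2-:8])=[CH:4]/C`. Its N1 carries a methyl group and stands between two carbons: C8 is a bare methylene end, and C4 carries one hydrogen and a methyl group. The alkene is `C[C:3](CC#N)=[CH2:9]`. Its C9 is a bare methylene end, while C3 carries a methyl group and a cyanomethyl group, and the cyano group stands one saturated carbon away from the double bond.

Each partner therefore has one substituted end and one bare end, and that gives two ways to connect them. One way joins C4 to C9 and C8 to C3, as drawn in `C/[N+:1]([CH2-:8])=[CH:4]/C.C[C:3](CC#N)=[CH2:9]>>C[N:1]1[CH2:8][C@:3](C)(CC#N)[CH2:9][C@@H:4]1C`. Here C3 and C4 end up apart in the new ring, with C9 between them. The other way joins C4 to C3 and C8 to C9, as drawn in `C/[N+:1]([CH2-:8])=[CH:4]/C.C[C:3](CC#N)=[CH2:9]>>C[N:1]1[CH2:8][CH2:9][C@@:3](C)(CC#N)[C@@H:4]1C`. There C3 and C4 end up bonded to each other. Each way forms two new carbon-carbon bonds and closes a ring of five atoms that contains N1.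

Each way also comes in an endo and an exo form, so we have four paths to follow. The apart products are `C[C@H:4]1[CH2:9][C@@:3](C)(CC#N)[CH2:8][N:1]1C` for endo and `C[C@@H:4]1[CH2:9][C@@:3](C)(CC#N)[CH2:8][N:1]1C` for exo. The bonded products are `C[C@H:4]1[N:1](C)[CH2:8][CH2:9][C@@:3]1(C)CC#N` for endo and `C[C@@H:4]1[N:1](C)[CH2:8][CH2:9][C@@:3]1(C)CC#N` for exo. Within each pair, the drawings differ at C4.

What would one expect from these drawings alone? The forecaster reasoned that the decisive matter would be which ylide end approaches C3. The forecaster reasoned that the apart paths would join no two substituted carbons. The forecaster expected that joining C4 directly to C3 would put both bonded paths clearly above both apart paths. The forecaster judged that the cyano group would be too remote to reward endo placement, and that exo should lie below endo within each pair.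

One convention before the energies: unless something else is named, barriers are counted from the separated molecules and given in electronic energy, in the gas phase, at ωB97M-V/def2-TZVP//B3LYP-D3(BJ)/def2-SVP. On the ranking of the four paths, the blind forecast that the barriers would rise in the order the exo substituted carbons apart path, the endo substituted carbons apart path, the exo substituted carbons bonded path and the endo substituted carbons bonded path stays open: the calculation does not settle it: in rising order of the barrier in electronic energy above the separated molecules at ωB97M-V/def2-TZVP//B3LYP-D3(BJ)/def2-SVP in the gas phase: the exo substituted carbons apart path, 1.4 kcal/mol, and the exo substituted carbons bonded path, 1.8 kcal/mol, and the endo substituted carbons bonded path, 2.1 kcal/mol, and the endo substituted carbons apart path, 2.3 kcal/mol, about the same.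

Now let us walk each path to its saddle point. On the apart side the bonds to watch are C4-C9 and C8-C3. For the endo form, C4-C9 at the transition state of the endo substituted carbons apart path, 2.47 Å, and C8-C3, 2.46 Å, are about the same. For the exo form, C4-C9 at the transition state of the exo substituted carbons apart path, 2.44 Å, is shorter than C8-C3, 2.51 Å. On the bonded side the bonds to watch are C4-C3 and C8-C9. In the exo form, C4-C3 at the transition state of the exo substituted carbons bonded path, 2.50 Å, is longer than C8-C9, 2.40 Å. In the endo form, C4-C3 at the transition state of the endo substituted carbons bonded path, 2.47 Å, is longer than C8-C9, 2.42 Å.

How far has each bond come on the way to the ring? For that we need a measure: bond orders are Wiberg bond orders in the IAO basis, at B3LYP-D3(BJ)/def2-SVP.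

Start with the endo form of the apart side. C4-C9 stands at 26% of its change in bond order at the transition state of the endo substituted carbons apart path, and C8-C3 stands at 26% of its change in bond order. Read as a pair, C4-C9 and C8-C3 are about equally far along at the transition state of the endo substituted carbons apart path.

Now take its exo partner. C4-C9 stands at 26% of its change in bond order at the transition state of the exo substituted carbons apart path, while C8-C3 stands at 24% of its change in bond order. For this pair of bonds, C4-C9 and C8-C3 are about equally far along at the transition state of the exo substituted carbons apart path.

Over on the bonded side, the exo form comes next. C4-C3 stands at 25% of its change in bond order at the transition state of the exo substituted carbons bonded path, and C8-C9 stands at 29% of its change in bond order. Set side by side, at the transition state of the exo substituted carbons bonded path, C8-C9 and C4-C3 are about equally far along.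

That leaves the endo form. C4-C3 stands at 26% of its change in bond order at the transition state of the endo substituted carbons bonded path, and C8-C9 stands at 28% of its change in bond order. Read once more as a pair, C8-C9 and C4-C3 are about equally far along at the transition state of the endo substituted carbons bonded path.

Where does the saddle point sit along the whole route? The transition state is early in all four paths.

What about the products at the end of each route? The calculation starts us off with a reaction energy on the endo substituted carbons apart path of -72.8 kcal/mol in electronic energy between the separate, relaxed molecules of the two sides at ωB97M-V/def2-TZVP//B3LYP-D3(BJ)/def2-SVP in the gas phase. Beside it stands a reaction energy on the exo substituted carbons apart path of -72.3 kcal/mol in electronic energy between the separate, relaxed molecules of the two sides at ωB97M-V/def2-TZVP//B3LYP-D3(BJ)/def2-SVP in the gas phase. The bonded products show a reaction energy on the exo substituted carbons bonded path of -71.4 kcal/mol in electronic energy between the separate, relaxed molecules of the two sides at ωB97M-V/def2-TZVP//B3LYP-D3(BJ)/def2-SVP in the gas phase. The remaining one comes to a reaction energy on the endo substituted carbons bonded path of -71.9 kcal/mol in electronic energy between the separate, relaxed molecules of the two sides at ωB97M-V/def2-TZVP//B3LYP-D3(BJ)/def2-SVP in the gas phase.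

Now back to the barriers, taking the paths two at a time. The barrier in electronic energy above the separated molecules at ωB97M-V/def2-TZVP//B3LYP-D3(BJ)/def2-SVP in the gas phase of the endo substituted carbons apart path and that of the exo substituted carbons apart path lie 0.9 kcal/mol apart, which counts as about the same. Next, compare across the two ways of connecting the partners. The barrier in electronic energy above the separated molecules at ωB97M-V/def2-TZVP//B3LYP-D3(BJ)/def2-SVP in the gas phase of the exo substituted carbons apart path and that of the endo substituted carbons bonded path lie 0.7 kcal/mol apart, which counts as about the same. Over all four members, the calculation comes to a range of 0.9 kcal/mol between the lowest and the highest value of the barrier in electronic energy above the separated molecules at ωB97M-V/def2-TZVP//B3LYP-D3(BJ)/def2-SVP in the gas phase in the series.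

Finally, set the two exo paths beside each other. The barrier in electronic energy above the separated molecules at ωB97M-V/def2-TZVP//B3LYP-D3(BJ)/def2-SVP in the gas phase of the exo substituted carbons bonded path and that of the exo substituted carbons apart path lie 0.4 kcal/mol apart, which counts as about the same. The exo substituted carbons apart path and the exo substituted carbons bonded path lie too close to name a winner.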